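The first look goes to the drawing: `N#CC[N:2]=[N+:6]=[N-:8].Fc1ccccc1[C:1]#[CH:5]>>N#CC[n:2]1[n:6][n:8][cH:5][c:1]1-c1ccccc1F`. The forecaster thought of two new bonds that need not form at the same pace. The step drawn here, read from left to right, is a 1,3-dipolar cycloaddition of an azide to an alkyne. Partner A is `N#CC[N:2]=[N+:6]=[N-:8]`, which bears N2, N6 and N8, and partner B is `[CH:5]#[C:1]c1ccccc1F`, which bears C1 and C5.

N2 carries the cyanomethyl group and C1 carries the ortho-fluorophenyl ring. C5 is the bare end of the alkyne with its one hydrogen, and N8 is the terminal nitrogen of the azide. N2-C1 and N8-C5 are the two bonds that form. The product is a five-membered ring of three nitrogens and two carbons.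

The forecaster expected N8-C5 to be the shorter of the two at the saddle point. The forecaster reasoned that a terminal nitrogen would meet a bare terminal carbon there. N2-C1 should stay longer, since it would bring two substituted atoms together past the aryl ring. From the structures one would expect the azide to have to bend on the way up. The forecaster reasoned that the stabilization of the finished ring would not yet be available at the saddle point. The forecaster judged that the cyano-bearing azide and the aryl ring would help only mildly with the barrier. The forecaster assumed that bond making would be roughly midway at the saddle point, with the ring still open, and it concluded that the transition state should be central.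

From here on the numbers come from the calculation. What does the path look like? The path has a single stage, and the saddle point on it has a single imaginary frequency of 439i cm-1.

How long are the two new bonds there? The optimised structure has N8-C5 at 2.11 Å at the transition state. The forecast of 2.15 Å for N8-C5 proved 0.04 Å too long, which counts as a hit. The bond at the aryl-bearing carbon comes in with N2-C1 at 2.26 Å. The forecast of 2.35 Å for N2-C1 proved 0.09 Å too long, which counts as a hit. For comparison, the finished ring carries N2-C1 at 1.37 Å at the product end of the path and N8-C5 at 1.36 Å.

Now the question of how far the bonds have come. Here the charges are IAO charges and the bond orders are of Wiberg's kind, in the IAO basis, at B3LYP-D3(BJ)/def2-SVP. The new bonds stand at an N2-C1 bond order of 0.23 at the transition state and an N8-C5 bond order of 0.33, while the old framework shows an N6-N8 bond order of 2.13 and a C1-C5 bond order of 2.50. N2-C1 stands at 19% of its change in bond order, and N8-C5 stands at 24% of its change in bond order. On average, the picture comes to this: the two forming bonds have made 22% of their change in bond order on average, with a synchronicity of 0.87 at the transition state. The blind forecast that the transition state would be central does not hold: this is an early transition state.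

Which way does charge move between the two molecules? At this point partner A has taken up 0.03 e of charge at the transition state, and partner B has given up 0.03 e of charge at the transition state. Atom by atom, the substituted nitrogen shows a charge of -0.29 e on N2 at the reactant end of the path and a charge of -0.22 e on N2 at the transition state.

Now to energies: energies are given in electronic energy at ωB97M-V/def2-TZVP//B3LYP-D3(BJ)/def2-SVP in the gas phase and a barrier is counted from the complex of the two partners, unless something else is named. The frontier orbitals come next. The gap from the HOMO of partner A to the LUMO of partner B at B3LYP-D3(BJ)/def2-SVP, 6.6 eV, is larger than the gap from the HOMO of partner B to the LUMO of partner A at B3LYP-D3(BJ)/def2-SVP, 5.1 eV.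

What does it cost to get the two molecules into shape? Here the electronic distortion energy of partner A at B3LYP-D3(BJ)/def2-SVP in the gas phase, 19.6 kcal/mol, is larger than that of partner B, 7.3 kcal/mol. Against that stands an electronic interaction energy of -15.3 kcal/mol between the two distorted partners at the transition state at B3LYP-D3(BJ)/def2-SVP in the gas phase.

How much energy does the finished ring release? Over the whole step the calculation has a -67.3 kcal/mol reaction energy at ωB97M-V/def2-TZVP//B3LYP-D3(BJ)/def2-SVP in the gas phase, in electronic energy, between the minima at the two ends of the path.

And how high is the climb from the complex to the saddle point? Keeping the structures of the saddle point and of the minima on both sides as B3LYP-D3(BJ)/def2-SVP gave them, the barrier in electronic energy above the complex of the two partners in the gas phase is 19.3 kcal/mol at B3LYP-D3(BJ)/def2-SVP, 23.3 kcal/mol at M06-2X/6-31G(d), 20.1 kcal/mol at PBE0-D3(BJ)/def2-TZVP, 23.5 kcal/mol at ωB97X-D/6-311+G(d,p) and 23.5 kcal/mol at ωB97M-V/def2-TZVP. Concerning the height of the climb, the blind forecast of 26.0 kcal/mol for the barrier in electronic energy above the complex of the two partners at ωB97M-V/def2-TZVP//B3LYP-D3(BJ)/def2-SVP in the gas phase proved 2.5 kcal/mol too high.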